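Take two starting structures, `COC(=O)C[C:8]#[N+:4][S-:3]` and `CC(=O)O[CH:2]=[CH2:1]`, and look at what they can do to each other. One molecule carries a chain of three atoms: C8 is triple-bonded to N4, N4 holds a formal positive charge and S3 a formal negative charge. C8 also bears a methylene that leads on to the methyl ester. The other molecule has a carbon-carbon double bond: C1 is a methylene end, and C2 carries a hydrogen and the oxygen of the acetate group.

Which atoms of the chain can take new bonds? Its two ends, C8 and S3. What can they meet? The two ends of the double bond, C1 and C2. You can line these up in two ways, and the names of the paths say where C2, the substituted carbon, lands. On the substituted carbon at carbon path, C8-C2 forms and S3-C1 forms, giving `COC(=O)C[C:8]1=[N:4][S:3][CH2:1][C@H:2]1OC(C)=O`. On the substituted carbon at sulfur path, C8-C1 forms and S3-C2 forms, giving `COC(=O)C[C:8]1=[N:4][S:3][C@H:2](OC(C)=O)[CH2:1]1`. Each product holds a five-membered ring. C8-N4 is drawn as a double bond in both products, and the bond between C1 and C2 as a single bond.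

What is open, then? How long are the new bonds at each transition state? How high is each barrier, counted from the same pair of molecules? Can you tell the paths apart by those barriers?

Start with the substituted carbon at carbon path. What do the new bonds measure at its saddle point? The optimised structure has 2.25 Å for C8-C2 and 2.66 Å for S3-C1 at the transition state of the substituted carbon at carbon path. Lengths are one yardstick and bond orders another: the bond orders are of Wiberg's kind, in the IAO basis, at B3LYP-D3(BJ)/def2-SVP. How far have the new bonds come? On average the two forming bonds stand at 31% of their change in bond order at the transition state of the substituted carbon at carbon path.

Now put the same questions to the substituted carbon at sulfur path. Its saddle point shows 2.19 Å for C8-C1 and 2.84 Å for S3-C2 at the transition state of the substituted carbon at sulfur path. And the bond orders? On average the two forming bonds stand at 26% of their change in bond order.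

How high are the two barriers? You need one convention for that: unless something else is named, an energy here is an electronic energy at ωB97M-V/def2-TZVP on geometries from B3LYP-D3(BJ)/def2-SVP in the gas phase, and a barrier is counted from the separated molecules. With that in hand, the barrier in electronic energy above the separated molecules at ωB97M-V/def2-TZVP//B3LYP-D3(BJ)/def2-SVP in the gas phase on the substituted carbon at carbon path, 6.2 kcal/mol, and that on the substituted carbon at sulfur path, 7.1 kcal/mol, are about the same. Written as a gap, the barrier in electronic energy above the separated molecules at ωB97M-V/def2-TZVP//B3LYP-D3(BJ)/def2-SVP in the gas phase of the substituted carbon at sulfur path and that of the substituted carbon at carbon path lie 0.9 kcal/mol apart, which counts as about the same. Can you pick out one path from those two barriers? The substituted carbon at carbon path and the substituted carbon at sulfur path lie too close to name a winner.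

What sets the two saddle points apart, then? Look at how evenly the new bonds grow on each path. The synchronicity at the transition state of the substituted carbon at sulfur path, 0.87, is smaller than that at the transition state of the substituted carbon at carbon path, 1.00. Take the substituted carbon at carbon path bond by bond: C8-C2 and S3-C1 are about equally far along at the transition state of the substituted carbon at carbon path. And where do the saddle points stand along their paths? The transition state is early in both paths.

What does each path come to at its product? The reaction energy in electronic energy between the separate, relaxed molecules of the two sides at ωB97M-V/def2-TZVP//B3LYP-D3(BJ)/def2-SVP in the gas phase on the substituted carbon at carbon path, -55.0 kcal/mol, and that on the substituted carbon at sulfur path, -55.8 kcal/mol, are about the same.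

Finally, look at the barriers once again, at the level that supplied the geometries. The barrier in electronic energy above the separated molecules at B3LYP-D3(BJ)/def2-SVP in the gas phase on the substituted carbon at carbon path, 0.7 kcal/mol, and that on the substituted carbon at sulfur path, 0.9 kcal/mol, are about the same.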